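`[CH:5]#[N+:7][NH-:3].COB(OC)/[CH:9]=[CH:1]/C`

Let us start with the bonds. C5-C1 forms and N3-C9 forms; those are the two links that have to be made, and as drawn nothing is cut outright. The three-atom partner is `[CH:5]#[N+:7][NH-:3]`: C5 carries a hydrogen and is triply bonded to N7, which bears the formal positive charge, and N7 is bonded to N3, which carries a hydrogen and the formal negative charge. The alkene partner is `COB(OC)/[CH:9]=[CH:1]/C`: C9 holds the boron with its two methoxy groups, C1 holds the methyl group, and the double bond between them is trans. We write the product next to them, `COB(OC)[C@@H:9]1[NH:3][N:7]=[CH:5][C@H:1]1C`. It is a ring of five members, in which C1 is joined to C5 and C9 to N3. In the drawing C5-N7 drops to a double bond and C1-C9 drops to a single bond. At the transition state the reacting atoms C5, N7, N3, C9 and C1 form a ring of five atoms.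

What do we want to know as we walk the path? Where do the two ends of the three-atom partner stand relative to the alkene carbons near the start? How high is the climb, and where on the path does its top lie? Do the two new bonds change together or one after the other? And where do the lengths stand near the product end?

We need conventions on the board. For the energies, the level is B3LYP-D3(BJ)/def2-SVP in the gas phase and the energies are given in electronic energy, unless something else is named; a barrier is counted from the complex of the two partners. For the bonding, the charges are IAO charges and the bond orders are of Wiberg's kind, in the IAO basis.

Now the reactant end, where we look at the two gaps, carbon to carbon and nitrogen to carbon. 2% into the stretch of the path in which the bonds change, the electronic energy at B3LYP-D3(BJ)/def2-SVP in the gas phase stands at 6.1 kcal/mol above the complex of the two partners; C5-C1 is 2.65 Å long (bond order 0.07), N3-C9 is 2.79 Å long (0.04).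

Next we look for the top of the climb. In the calculation, the transition state lies at 29% of the stretch of the path in which the bonds change. The height we write beside it is a barrier in electronic energy above the complex of the two partners at B3LYP-D3(BJ)/def2-SVP in the gas phase that comes to 10.0 kcal/mol. The single-point refinement on the same geometry yields a barrier in electronic energy above the complex of the two partners at ωB97M-V/def2-TZVP//B3LYP-D3(BJ)/def2-SVP in the gas phase that comes to 11.4 kcal/mol.

That leaves the sequence of the two links, which we take from the whole path and from no single point on it. As for the sequence, along the path C5-C1 changes before N3-C9. The markers we put on the board are these: C5-C1 reaches half of its change at 41% of the stretch of the path in which the bonds change, and N3-C9 reaches half of its change at 59% of that stretch.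

Finally we go to the product end and look once again at the same two distances, now as ring bonds, and at the energy there. 96% into the stretch of the path in which the bonds change, the electronic energy at B3LYP-D3(BJ)/def2-SVP in the gas phase stands at 34.8 kcal/mol below the complex of the two partners; C5-C1 is 1.53 Å long (bond order 0.98), N3-C9 is 1.73 Å long (0.83).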